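`C[N:2]([CH2:3][CH:9]=[CH2:5])[C:4](C(F)F)=[CH2:7]`

Let us start with the bonds. One bond has to be made, C7-C5, and one has to go: N2-C3 breaks. Look at the starting molecule, `C[N:2]([CH2:3][CH:9]=[CH2:5])[C:4](C(F)F)=[CH2:7]`. N2 carries a methyl group, the allyl arm that begins at C3, and the vinylic carbon C4, which also holds the difluoromethyl group and the methylene end C7. What else has to change when C7 reaches C5? Read it off the product, `C/[N:2]=[C:4](/C(F)F)[CH2:7][CH2:5][CH:9]=[CH2:3]`. C4-N2 rises to a double bond, and C3-C9 rises to a double bond. C7-C4 drops to a single bond, and C9-C5 drops to a single bond. Six atoms carry the whole event: N2, C3, C9, C5, C7 and C4. At the saddle point these reacting atoms form a ring of six, and its shape is a chair.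

Now you need a number, and a number needs a convention. Here it is: energies are given in electronic energy at B3LYP-D3(BJ)/def2-SVP in the gas phase, unless something else is named, and a barrier is counted from the reactant at its lowest located minimum. The saddle point and the minima on both sides were optimised there; every other level is a single point on those geometries. How high is the climb at the geometry's own level? The optimised structures give a barrier of 34.4 kcal/mol in electronic energy above the reactant at its lowest located minimum at B3LYP-D3(BJ)/def2-SVP in the gas phase. And where does the product lie? The same structures yield a reaction energy of -6.5 kcal/mol in electronic energy between the separate, relaxed molecules of the two sides at B3LYP-D3(BJ)/def2-SVP in the gas phase.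

What does the number become when you change the level and keep the geometries? Take the other basis set with the same functional to begin with: going from B3LYP-D3(BJ)/def2-SVP to B3LYP-D3(BJ)/6-31G(d)//B3LYP-D3(BJ)/def2-SVP, in electronic energy in the gas phase, lowers the barrier, counted from the reactant at its lowest located minimum, by 3.1 kcal/mol. The single point there stands at a barrier of 31.4 kcal/mol in electronic energy above the reactant at its lowest located minimum at B3LYP-D3(BJ)/6-31G(d)//B3LYP-D3(BJ)/def2-SVP in the gas phase. Next, a second functional name: going from B3LYP-D3(BJ)/def2-SVP to PBE0-D3(BJ)/def2-SVP//B3LYP-D3(BJ)/def2-SVP, in electronic energy in the gas phase, raises the barrier, counted from the reactant at its lowest located minimum, by 2.5 kcal/mol. You then read a barrier of 36.9 kcal/mol in electronic energy above the reactant at its lowest located minimum at PBE0-D3(BJ)/def2-SVP//B3LYP-D3(BJ)/def2-SVP in the gas phase.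

The third functional name comes with three basis sets, so take them one by one. To start, going from B3LYP-D3(BJ)/def2-SVP to ωB97X-D/def2-SVP//B3LYP-D3(BJ)/def2-SVP, in electronic energy in the gas phase, raises the barrier, counted from the reactant at its lowest located minimum, by 6.5 kcal/mol. Then going from B3LYP-D3(BJ)/def2-SVP to ωB97X-D/def2-TZVP//B3LYP-D3(BJ)/def2-SVP, in electronic energy in the gas phase, raises the barrier, counted from the reactant at its lowest located minimum, by 5.3 kcal/mol. For the remaining one, going from B3LYP-D3(BJ)/def2-SVP to ωB97X-D/6-311+G(d,p)//B3LYP-D3(BJ)/def2-SVP, in electronic energy in the gas phase, raises the barrier, counted from the reactant at its lowest located minimum, by 4.5 kcal/mol. The single point for this one comes out as a barrier of 38.9 kcal/mol in electronic energy above the reactant at its lowest located minimum at ωB97X-D/6-311+G(d,p)//B3LYP-D3(BJ)/def2-SVP in the gas phase.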